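How much of the new bonding is in place when this pair of molecules reaches the top of its climb? Start with the step as drawn: `C1COC([C:7]#[N+:2][S-:8])O1.C1COC([C:1]#[N:6])O1>>C1COC([c:7]2[n:2][s:8][c:1](C3OCCO3)[n:6]2)O1`. The step drawn here, read from left to right, is a 1,3-dipolar cycloaddition of a nitrile sulfide to a cyano group. Partner A is `[S-:8][N+:2]#[C:7]C1OCCO1`, which bears N2, C7 and S8, and partner B is `[N:6]#[C:1]C1OCCO1`, which bears C1 and N6.

Now read the structures with me. In partner A, N2 stands between C7 and S8, and C7 is joined to N2 by a triple bond. In partner B, C1 and N6 are the two ends of the cyano group, again joined by a triple bond. Each of C7 and C1 also carries a saturated ring of three carbons and two oxygens, attached through the carbon that lies between the two oxygens. Which bonds have to form? Two: C7-N6 and S8-C1. Those two links join the ends of the partners, so a new ring closes. Count the atoms of that ring in the product: five, made up of two carbons, two nitrogens and one sulfur.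

Does the path stop anywhere on its way to that ring? The path has a single stage.

So go straight to the saddle point. How far apart are the reacting ends there? The optimised structure has C7-N6 at 2.22 Å and S8-C1 at 2.53 Å at the transition state. Compare the finished ring, which has a C7-N6 distance of 1.38 Å at the product end of the path and an S8-C1 distance of 1.74 Å.

Now turn to the bond orders: the charges are IAO charges and the bond orders are of Wiberg's kind, in the IAO basis, at B3LYP-D3(BJ)/def2-SVP. The bond order of C7-N6 at the transition state, 0.22, and that of S8-C1, 0.27, are about the same. What has become of the two triple bonds as drawn? The saddle point carries a C7-N2 bond order of 2.28 at the transition state and an N6-C1 bond order of 2.61. And how far has the new bonding come? The two forming bonds have made 20% of their change in bond order on average. Where, then, does this point lie on the path? The transition state is early.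

Which partner gives electrons on the way up? Look at the orbitals: the gap from the HOMO of partner A to the LUMO of partner B at B3LYP-D3(BJ)/def2-SVP, 6.2 eV, is smaller than the gap from the HOMO of partner B to the LUMO of partner A at B3LYP-D3(BJ)/def2-SVP, 7.4 eV. Now follow the charge itself: partner A has given up 0.12 e of charge at the transition state, and partner B has taken up 0.12 e of charge at the transition state. You can watch this on S8, which goes from a charge of -0.12 e on S8 at the reactant end of the path to a charge of 0.01 e on S8 at the transition state.

Now, how high is the climb? Take the energies this way: here the level is ωB97M-V/def2-TZVP//B3LYP-D3(BJ)/def2-SVP in the gas phase, energies are told in electronic energy and a barrier is measured from the separated molecules, save where something else is named. In the calculation, with the saddle point and the minima on both sides kept as optimised at B3LYP-D3(BJ)/def2-SVP, the barrier in electronic energy above the separated molecules in the gas phase comes to 7.8 kcal/mol at B3LYP/6-31G(d), 2.6 kcal/mol at M06-2X/6-311+G(d,p), 2.5 kcal/mol at M06-2X/6-31G(d) and 2.3 kcal/mol at ωB97M-V/def2-TZVP. And where does the step end? The calculation closes it with a reaction energy of -63.6 kcal/mol between the separate, relaxed molecules of the two sides, in electronic energy at ωB97M-V/def2-TZVP//B3LYP-D3(BJ)/def2-SVP in the gas phase.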